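Given the step `N#Cc1ccc([C:8]([C:1]2=[C:2]([CH3:5])CCC2)=[O:4])cc1>>N#Cc1ccc(/[C:8](=[C:1]2\CCC[C:2]2=[CH2:5])[OH:4])cc1` and its isopropyl counterpart `CC(C)[C:8]([C:1]1=[C:2]([CH3:5])CCC1)=[O:4]>>CC(C)/[C:8](=[C:1]1\CCC[C:2]1=[CH2:5])[OH:4]`, what does the group on C8 do to this hydrogen shift?

The single change is that group: 4-cyanophenyl in the first reaction, isopropyl in the second, and all else in the two structures is alike. In the 4-cyanophenyl member, a six-membered carbon ring is bound to C8 through one ring atom, and the cyano group sits on the ring atom opposite. In the isopropyl member, C8 is bound to a carbon that carries two methyl groups.

The rest can be read off the drawing. Each reactant has a ring of five carbon atoms with one double bond in it. C1 and C2 are the two atoms of that double bond. C2 bears the methyl carbon C5, and C1 bears the carbonyl carbon C8, which is double-bonded to O4. The chain C5, C2, C1, C8, O4 links the carbon that gives up H5 to the oxygen that takes it. H5-C5 breaks and H5-O4 forms. C5-C2 rises to a double bond, C2-C1 drops to a single bond, C1-C8 rises to a double bond and C8-O4 drops to a single bond.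

The varied group therefore stands on C8, directly beside O4, the atom that gains H5. C8 itself keeps its three neighbours on both sides of the arrow.

Three questions are open. How high is the barrier in each member? What happens at O4 and at C5 in each transition state? Where does each step end?

The setting, unless another is named: electronic energy, ωB97M-V/def2-TZVP//B3LYP-D3(BJ)/def2-SVP, the gas phase, with a barrier measured from the reactant at its lowest located minimum. In the calculation, from the isopropyl member to the 4-cyanophenyl member the barrier in electronic energy above the reactant at its lowest located minimum at ωB97M-V/def2-TZVP//B3LYP-D3(BJ)/def2-SVP in the gas phase goes down by 1.7 kcal/mol, from 32.3 kcal/mol to 30.6 kcal/mol.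

Now the transition states. By bond order is meant the Wiberg bond order in the IAO basis, by charge the IAO charge, at B3LYP-D3(BJ)/def2-SVP. The varied group stands beside O4. The bonds to ask about are H5-O4, and then H5-C5. Which of the two has come further in the 4-cyanophenyl member? At the transition state of the 4-cyanophenyl member, H5-C5 and H5-O4 are about equally far along. The question returns for the other member: at the transition state of the isopropyl member, H5-C5 and H5-O4 are about equally far along. Set side by side, the two members are about the same in the share of its change in bond order that H5-O4 has made, the share of its change in bond order that H5-C5 has made, the charge on H5, the charge on C5 and the charge on O4, all at the transition state.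

Where on the path do these saddle points lie? The transition state is central in both members.

Where does each step end? In the computed energies, the reaction energy in electronic energy between the reactant and the product, each at its lowest located minimum at ωB97M-V/def2-TZVP//B3LYP-D3(BJ)/def2-SVP in the gas phase for the 4-cyanophenyl member, 11.5 kcal/mol, is lower than that for the isopropyl member, 13.2 kcal/mol.

What does the energy at the geometry's own level give for this pair? Here the barrier in electronic energy above the reactant at its lowest located minimum at B3LYP-D3(BJ)/def2-SVP in the gas phase for the isopropyl member, 29.2 kcal/mol, is higher than that for the 4-cyanophenyl member, 26.8 kcal/mol.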